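`O=[C:5]1[CH2:7]/[C:3](=C/c2ccncc2)[O:8]1`

A carbonyl oxygen sits on C5, two hydrogens sit on C7, and an exocyclic carbon-carbon double bond sits on C3 in the step `O=[C:5]1[CH2:7]/[C:3](=C/c2ccncc2)[O:8]1>>O=[C:5]=[CH2:7].C(c1ccncc1)=[C:3]=[O:8]`. As drawn, from left to right, this step is a [2+2] cycloreversion of a 4-alkylidene beta-lactone to two ketenes. The reactant `O=[C:5]1[CH2:7]/[C:3](=C/c2ccncc2)[O:8]1` is built on a four-membered ring of C5, C7, C3 and O8, with C5 and O8 forming the lactone linkage. C5 is a carbonyl carbon: beyond its exocyclic oxygen it is bonded to the ring atoms O8 and C7, and it carries no hydrogen. C7 is a methylene carbon, bonded to the carbonyl carbon C5 and to the alkene carbon C3. C3 also carries no hydrogen; it is bonded to the ring oxygen O8, to C7 and, through the double bond, to the exocyclic carbon. That exocyclic carbon carries one hydrogen and a pyridine ring, joined through the ring carbon para to the nitrogen. The pyridine nitrogen bears no substituent, and the molecule has no formal charge. Two ring bonds stand opposite each other, C7-C3 and C5-O8, and both break. The other two ring bonds, C7-C5 and O8-C3, stay in place, and each rises to a double bond. No bond forms between atoms that were not already joined. The ring is gone, and two molecules stand in its place. C5 now bears double bonds to its carbonyl oxygen and to C7, and the result is the parent ketene `[CH2:7]=[C:5]=O`, with C7 as its methylene end. C3 now bears double bonds to O8 and to the former exocyclic carbon, and the result is the ketene `O=C=Cc1ccncc1`, whose terminal carbon carries one hydrogen and the pyridine ring. Both barriers count from the reactant at its lowest located minimum, at B3LYP-D3(BJ)/def2-SVP, with geometries and harmonic frequencies of that level, as an ideal gas at 298.15 K and 1 atm; in this class one molecule passes through the saddle point. A Gibbs free energy of activation adds to the electronic barrier the changes in zero-point energy, thermal enthalpy and, times minus the temperature, entropy. A correction of -2.9 kcal/mol leads from 43.5 kcal/mol in electronic energy to 40.6 kcal/mol in free energy. The entropy term alone comes to -0.6 kcal/mol: a single molecule keeps its translation and nearly all its rotation on the way to the saddle point. Over 55 counted reactions of the class: a median of -3.2 kcal/mol, -3.7 kcal/mol to -2.8 kcal/mol for four in five; here it lies inside that range. Among these reactions a correction of -3.2 kcal/mol brought the electronic barrier to the one in free energy, within a margin of 0.5 kcal/mol, in at least four cases in five. Here: 43.5 kcal/mol less 3.2 kcal/mol leaves 40.3 kcal/mol, against 40.6 kcal/mol computed: 0.3 kcal/mol apart, inside the margin.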